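Nothing gets made or broken in this step: every atom keeps its partners on both sides, and one drawing serves for both ends. `[c:7]1([NH:3][C:2]([c:4]2c(onc2C)C)=[O:1])sc([C@@H](Oc2cc3c(cc(cc3)Br)cc2)c2ccc(cc2)Cl)c[n:5]1` What happens here is a rotation around the bond from carbon to nitrogen of an N-aryl amide. Let me read the neighbourhood first. The carbonyl carbon C2 carries O1 and is bonded to C4, a carbon of an isoxazole ring with a methyl group on each ring carbon beside it. The other neighbour of C2 is N3, which holds H3 and C7. C7 belongs to a thiazole ring and lies between the ring sulfur and the ring nitrogen N5. Further out, the thiazole carbon next to the sulfur carries a stereocentre bearing a chlorophenyl group and an oxygen that leads to a bromonaphthyl group, and that whole tail rides along on the thiazole. The neural network potential OrbMol v2 supplied energies and structures. The drawing leaves plenty open, and here is what I want to settle. Which neighbour of N3 sits on the side of O1 before and after the turn? How do H3 and C7 pass the carbonyl at the top? Does N3 keep its three bonds in one plane on the way over, or does it fold? What happens to C2-N3 itself? Does the isoxazole ring stay still meanwhile, and does the thiazole ring stay put about N3-C7? What does the trip cost in energy, each way? How much of the landscape was actually followed?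

Now the answers, in order. The side of O1 is held by C7 at the start and by H3 at the end. At the transition state both groups on N3 lean toward O1, one on each face of the carbonyl plane. At the start the torsion angle O1-C2-N3-H3 is about 175°, at the saddle point 72°, at the end about 10°. The dihedral angle O1-C2-N3-C7 reads -60° in the transition structure, against about 0° at the start and about -165° at the end. Next, the nitrogen. The sum of the three bond angles at N3 is 360° at the start, about 340° in the transition state and 360° at the end. Now the bonds around the carbonyl carbon. At the transition state C2-N3 reads 1.45 Å; it is 1.37 Å at the start and 1.38 Å at the end. On the isoxazole side, a turn about C4-C2 comes with the motion. C2-C4 stands at 1.45 Å at the saddle point, against 1.47 Å at the start and 1.47 Å at the end. Then the thiazole side. The departure from flat about N3-C7 goes from about 0° at the start to about 35° at the transition state and to about 25° at the end.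

Energies last. The potential stands in for ωB97M-V in def2-TZVPD. That note belongs beside every value that follows. Barriers count from the first minimum, in gas-phase electronic energy. The path crosses a saddle point 14.2 kcal/mol above the start. The path started from one initial conformer. The step ends 3.4 kcal/mol above its start. The same top presents a barrier of 10.8 kcal/mol for the way back. Just one of the two paths over the top was calculated.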